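Start with what sits on the reacting carbons in `F/[CH:6]=[CH:3]/[CH:2]=[CH2:5].N#C[C:1]#[CH:9]>>N#C[C:1]1=[CH:9][CH2:5][CH:2]=[CH:3][C@H:6]1F`. The fluorine sits on C6, at one end of the diene, and the other end, C5, is a methylene end with nothing on it. C3 and C2 are the two inner carbons of the diene. On the alkyne, the cyano group sits on C1, and C9 carries a hydrogen. Two bonds form, C5-C9 and C6-C1, so the carbon with the fluorine ends up joined to the carbon with the cyano group. C2-C3 rises to a double bond. C5-C2 drops to a single bond, and C3-C6 drops to a single bond. C9-C1 is drawn triple on the left and double on the right. The product is a six-membered ring.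

The step drawn here, read from left to right, is a Diels-Alder reaction with an alkyne as the dienophile.

At the saddle point the reacting atoms form a ring of six atoms. The saddle point and the minima on both sides come from an optimisation at B3LYP-D3(BJ)/def2-SVP, and every other level here is a single point on those structures. As a chemist planning with such a result, I have plain questions. How high is the barrier at the level of the optimisation? What figure does each of the other levels give for this one saddle point? And how far does each figure stand from the first?

Unless something else is named, an energy here is an electronic energy at B3LYP-D3(BJ)/def2-SVP in the gas phase and a barrier is counted from the separated molecules. For this step the calculation gives a 12.9 kcal/mol barrier above the separated molecules, in electronic energy at B3LYP-D3(BJ)/def2-SVP in the gas phase. With the basis set held, one single point brings a 19.8 kcal/mol barrier above the separated molecules, in electronic energy at B3LYP/def2-SVP//B3LYP-D3(BJ)/def2-SVP in the gas phase. With a change of basis set comes an 11.5 kcal/mol barrier above the separated molecules, in electronic energy at B3LYP-D3(BJ)/6-31G(d)//B3LYP-D3(BJ)/def2-SVP in the gas phase. A change of functional on the original basis set comes out as an 11.2 kcal/mol barrier above the separated molecules, in electronic energy at PBE0-D3(BJ)/def2-SVP//B3LYP-D3(BJ)/def2-SVP in the gas phase. The remaining single point changes functional and basis set alike, and it brings an 18.1 kcal/mol barrier above the separated molecules, in electronic energy at M06-2X/6-311+G(d,p)//B3LYP-D3(BJ)/def2-SVP in the gas phase.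

Now the product side of the step, in the same order of levels. The level of the optimisation has a reaction energy of -66.1 kcal/mol between the separate, relaxed molecules of the two sides, in electronic energy at B3LYP-D3(BJ)/def2-SVP in the gas phase. The single point with the basis set held has a reaction energy of -59.9 kcal/mol between the separate, relaxed molecules of the two sides, in electronic energy at B3LYP/def2-SVP//B3LYP-D3(BJ)/def2-SVP in the gas phase. The one with the change of basis set has a reaction energy of -66.9 kcal/mol between the separate, relaxed molecules of the two sides, in electronic energy at B3LYP-D3(BJ)/6-31G(d)//B3LYP-D3(BJ)/def2-SVP in the gas phase. The change of functional brings a reaction energy of -76.0 kcal/mol between the separate, relaxed molecules of the two sides, in electronic energy at PBE0-D3(BJ)/def2-SVP//B3LYP-D3(BJ)/def2-SVP in the gas phase. The remaining single point brings a reaction energy of -65.2 kcal/mol between the separate, relaxed molecules of the two sides, in electronic energy at M06-2X/6-311+G(d,p)//B3LYP-D3(BJ)/def2-SVP in the gas phase.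

Back to the barrier, each single point set against the level of the optimisation. To begin with, going from B3LYP-D3(BJ)/def2-SVP to B3LYP/def2-SVP//B3LYP-D3(BJ)/def2-SVP, in electronic energy in the gas phase, raises the barrier, counted from the separated molecules, by 6.9 kcal/mol. Next, going from B3LYP-D3(BJ)/def2-SVP to B3LYP-D3(BJ)/6-31G(d)//B3LYP-D3(BJ)/def2-SVP, in electronic energy in the gas phase, lowers the barrier, counted from the separated molecules, by 1.4 kcal/mol. Then, going from B3LYP-D3(BJ)/def2-SVP to PBE0-D3(BJ)/def2-SVP//B3LYP-D3(BJ)/def2-SVP, in electronic energy in the gas phase, lowers the barrier, counted from the separated molecules, by 1.7 kcal/mol. Finally, going from B3LYP-D3(BJ)/def2-SVP to M06-2X/6-311+G(d,p)//B3LYP-D3(BJ)/def2-SVP, in electronic energy in the gas phase, raises the barrier, counted from the separated molecules, by 5.2 kcal/mol.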